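The bonds to be made in `COC[N:2]=[N+:1]=[N-:5].CN(C)/[CH:3]=[CH:9]/C#N>>COC[N:2]1[N:1]=[N:5][C@@H:3](N(C)C)[C@@H:9]1C#N` are N2-C9 and N5-C3. Two bonds form, and none is drawn as breaking. As drawn, N2-N1 drops to a single bond, and C9-C3 drops to a single bond. As drawn, from left to right, this step is a 1,3-dipolar cycloaddition of an azide to an alkene.

Read the partners atom by atom. The azide is a chain of three nitrogens. N2 carries the methoxymethyl group. N1 is the central nitrogen and bears the formal positive charge. N5 is the terminal nitrogen and bears the formal negative charge. The alkene has two carbons, each with one hydrogen. C3 carries the dimethylamino group, and C9 carries the cyano group. So the new bonds pair the substituted nitrogen N2 with the carbon that bears the cyano group, and the terminal nitrogen N5 with the carbon that bears the dimethylamino group.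

The drawn product holds a ring of five atoms. Going round it one meets N2, N1, N5, C3 and C9, and then N2 again. The drawn product carries no formal charges. The methoxymethyl group stands on N2, the dimethylamino group on C3 and the cyano group on C9, all outside the ring. C3 and C9 each hold a hydrogen and are stereocentres in the drawn product.

The path can now be followed from the reactant end to the product end. Energies are given in electronic energy at B3LYP-D3(BJ)/def2-SVP in the gas phase and a barrier is counted from the complex of the two partners, unless something else is named, and by bond order is meant the Wiberg bond order in the IAO basis. Look at N2 and C9, and at N5 and C3. At 4% of the stretch of the path in which the bonds change, the electronic energy at B3LYP-D3(BJ)/def2-SVP in the gas phase is 16.9 kcal/mol above the complex of the two partners, with N2-C9 at 2.43 Å (bond order 0.06), N5-C3 at 2.56 Å (0.06).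

Where on the path does the transition state lie? The transition state is reached at 48% of the stretch of the path in which the bonds change.

How high does the transition state stand? The calculation finds a barrier that comes to 29.6 kcal/mol above the complex of the two partners, in electronic energy at B3LYP-D3(BJ)/def2-SVP in the gas phase. Beside it stands a barrier that comes to 32.1 kcal/mol above the complex of the two partners, in electronic energy at ωB97M-V/def2-TZVP//B3LYP-D3(BJ)/def2-SVP in the gas phase.

How far have the two forming bonds come at the transition state? Early or late is judged here by the bond orders: on average the two forming bonds have come 41% of their way at the transition state (early under 40%, late over 60%), which makes it central; the place on the way, in per cent of the stretch, is a second measure. Along the path the bonds change in one stage.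

What do N2-C9 and N5-C3 look like towards the close of the stretch? At 97% of the stretch of the path in which the bonds change, the electronic energy at B3LYP-D3(BJ)/def2-SVP in the gas phase is 3.2 kcal/mol above the complex of the two partners, with N2-C9 at 1.53 Å (bond order 0.92), N5-C3 at 1.62 Å (0.86). At 97% of that stretch the path is not yet at its end: the energy there lies 7.5 kcal/mol above the minimum at the product end of the path. Across the step, the calculation gives a reaction energy of -4.3 kcal/mol between the minima at the two ends of the path, in electronic energy at B3LYP-D3(BJ)/def2-SVP in the gas phase. This step's reaction energy is better taken from ωB97M-V/def2-TZVP, which on the same geometries gives -12.4 kcal/mol.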